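`C1=CC=C(C[C@@H:8]1[N:5]1[CH2:4][CH2:1][N:7](C(=O)Nc2cccc(c2)C)[CH2:3][C@H:2]1[CH3:6])C`

A: The part that moves is the ring C4-C1-N7-C3-C2-N5, a piperazine, in this molecule: `C1=CC=C(C[C@@H:8]1[N:5]1[CH2:4][CH2:1][N:7](C(=O)Nc2cccc(c2)C)[CH2:3][C@H:2]1[CH3:6])C`.

B: I read N5 and N7 facing each other across the ring, joined by the bridges C2-C3 and C1-C4.

A: Yes. C2 carries the methyl group C6, and C3, C1 and C4 are methylene carbons. N5 has C2, C4 and C8 as neighbours. C8 belongs to a second carbon ring, which holds a pair of double bonds and a methyl group on one of them.

B: N7 carries a urea carbonyl, and the outer nitrogen of that urea holds a phenyl ring with its own methyl group. Which motion are we following?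

A: The motion is a piperazine ring moving out of its chair.

B: Where do the shapes and numbers come from?

A: OrbMol v2 (a neural network potential) gave energies and coordinates.

B: The drawing leaves the ring positions open. How do C6 and C8 stand on the ring, axial or equatorial?

A: C6 on C2 is equatorial and C8 on N5 is equatorial in the starting chair.

B: What shape does the ring reach, and how deep is its pucker along the way?

A: From the chair the ring moves to a boat-like form. The total pucker of the ring goes from 0.56 Å in the chair to 0.62 Å at the saddle point and to 0.74 Å in the boat-like form.

B: Does N7, with its urea carbonyl, stay pyramidal or go flat?

A: The total of the bond angles around N7 is about 355° in the chair, 360° at the saddle and about 360° in the boat-like form.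

B: How high is the pass?

A: Energies are gas-phase electronic energy, counted from the starting minimum, unless said otherwise. The ring makes a climb of 6.6 kcal/mol in electronic energy to the saddle point. One starting conformer stands behind the barrier.

B: Where does the boat-like form end up on that scale?

A: Counted from the start, the final form is 3.9 kcal/mol higher in electronic energy. From there the ring faces a barrier of 2.7 kcal/mol in electronic energy for the way back.

B: What level of theory stands behind these energies?

A: The potential imitates ωB97M-V in def2-TZVPD.

B: How do the free energies read?

A: The thermal treatment gives 7.6 kcal/mol as the free energy of activation at 298 K (low modes after Grimme). In free energy at 298 K, end minus start is 4.8 kcal/mol.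

B: What about other exits from this chair?

A: Other ways out of this chair, and the other chair, were not computed.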